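I read the drawing before anything else. Here is the step as drawn: `CC(C)c1cc[c:8](-[c:3]2[n:5][o:7][c:1](=O)[o:4]2)cc1>>CC(C)c1cc[c:8]([N:5]=[C:3]=[O:4])cc1.O=[C:1]=[O:7]`. The reactant holds one five-membered ring. Going round it I meet C3, N5, O7, C1 and O4. C3 carries the aryl group, and the aryl atom bonded to it is C8. An isopropyl group sits para to C8 on that benzene ring. C1 carries a carbonyl oxygen outside the ring, so C1 has three oxygens on it. N5 has no substituent and is bonded only to C3 and O7. O4 links C3 to C1, and O7 links N5 to C1.

Now the right-hand side. I see two molecules. The isocyanate keeps C3 with N5 and O4, and its aryl group sits on N5 through C8. Carbon dioxide holds C1, O7 and the old carbonyl oxygen. So I can list what must change. C8-N5 forms. C8-C3 breaks. N5-O7 breaks. C1-O4 breaks. C3-O4 rises to a double bond. O7-C1 rises to a double bond. That makes one bond formed and three broken in the same step. The isopropyl group stays off the list, and so does every other bond of the benzene ring. The step drawn here, read from left to right, is a loss of carbon dioxide from a dioxazolone to an isocyanate (the Lossen type).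

Before any number I ask what the structures alone suggest. The forecaster reasoned that N5-O7 would be a weak point of the ring. It argued that losing carbon dioxide would be the easy part of the step. The forecaster expected the ring to open ahead of any aryl shift. So C1-O4 should change earlier than C8-C3. The forecaster reasoned that the aryl shift would become favourable only once nitrene character built up on N5. The forecaster thought the climb would be paid for by breaking two ring bonds before the aryl group moved. The transition state should sit roughly midway, with the ring largely opened and the aryl shift barely started. The path should run in two recognisable stages through its single saddle, with ring cleavage and then the aryl migration.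

Now I follow the path itself. I fix the terms for its numbers. Energies are given in electronic energy at B3LYP-D3(BJ)/def2-SVP in the gas phase, unless something else is named, and a barrier is counted from the minimum at the reactant end of the path. The bond orders are of Wiberg's kind, in the IAO basis.

I stop on the climb and inspect four bonds: the two ring bonds that break and the two bonds at C8. 26% into the stretch of the path in which the bonds change, the electronic energy at B3LYP-D3(BJ)/def2-SVP in the gas phase stands at 39.1 kcal/mol above the minimum at the reactant end of the path; C8-N5 is 2.23 Å long (bond order 0.09), C8-C3 is 1.51 Å long (0.91), N5-O7 is 1.81 Å long (0.55), C1-O4 is 1.92 Å long (0.38).

Where does the top of the climb lie? The transition state comes at 34% of the stretch of the path in which the bonds change. How high is it? The calculation gives a barrier of 41.9 kcal/mol in electronic energy above the minimum at the reactant end of the path at B3LYP-D3(BJ)/def2-SVP in the gas phase. Beside it stands a barrier of 44.9 kcal/mol in electronic energy above the minimum at the reactant end of the path at ωB97M-V/def2-TZVP//B3LYP-D3(BJ)/def2-SVP in the gas phase. The blind forecast of 37.0 kcal/mol for the barrier in electronic energy above the minimum at the reactant end of the path at B3LYP-D3(BJ)/def2-SVP in the gas phase was 4.9 kcal/mol too low. On where the saddle sits, the blind forecast that the transition state would be central holds: judged by how far the bond changes have come, the transition state is central.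

I stay at the saddle and compare the bonds there. What do the ring bonds show against the bond to C3? C1-O4 is further along than C8-C3 at the transition state. At the transition state, N5-O7 is further along than C8-C3. And the two bonds at the migrating carbon? At the transition state, C8-C3 and C8-N5 are about equally far along.

Do the bonds change together or one after the other? I take the midpoint of each bond in turn, the ring bonds and then the bonds at C8. C1-O4 is half changed at 20% of the stretch of the path in which the bonds change, and N5-O7 is half changed at 28% of that stretch. C8-N5 is half changed at 58% of that stretch, and C8-C3 is half changed at 60% of that stretch. Concerning the sequence, the blind forecast that C1-O4 would change before C8-C3 along the path holds: along the path C8-C3 lags behind C1-O4. Along the path C8-C3 lags behind N5-O7. Along the path C1-O4 changes before C8-N5. The blind forecast that the path would run in two stages does not hold: along the path the bonds change in one stage.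

Now I go past the saddle. I look at C8 again, where N5 takes the place of C3, and I check the two ring bonds once more. 74% into the stretch of the path in which the bonds change, the electronic energy at B3LYP-D3(BJ)/def2-SVP in the gas phase stands at 4.7 kcal/mol above the minimum at the reactant end of the path; C8-N5 is 1.57 Å long (bond order 0.78), C8-C3 is 1.78 Å long (0.29), N5-O7 is 2.55 Å long (0.00), C1-O4 is 2.45 Å long (0.02).

At 74% of that stretch the path is not yet at its end: the energy there lies 49.8 kcal/mol above the minimum at the product end of the path. The step has a reaction energy of -45.1 kcal/mol in electronic energy between the minima at the two ends of the path at B3LYP-D3(BJ)/def2-SVP in the gas phase.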